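`O=C[C:10]([CH:7]=[C:3]=[O:6])=[O:4].[CH2:9]=[O:5]>>O=C[C:10]1=[CH:7][C:3](=[O:6])[O:5][CH2:9][O:4]1`

`O=C[C:10]([CH:7]=[C:3]=[O:6])=[O:4].C[CH:9]=[O:5]>>C[C@H:9]1[O:4][C:10](C=O)=[CH:7][C:3](=[O:6])[O:5]1`

Taken from left to right as drawn, the one reaction is a [4+2] cycloaddition of an alpha-oxoketene with a carbonyl compound to a 1,3-dioxin-4-one and so is the other.

The single change: a hydrogen on C9 in the hydrogen member is a methyl group in the methyl member. The left-hand side of each reaction holds two molecules. One is the same ketene in both: C3 is double-bonded to O6 and to C7, C7 is joined to C10, and C10 is double-bonded to O4 and carries a formyl group. The other is a carbonyl compound with C9 double-bonded to O5: formaldehyde in the hydrogen member, acetaldehyde in the methyl member. The right-hand side of each reaction holds one molecule, built around a six-membered ring. The ring runs O4, C9, O5, C3, C7, C10 and closes back on O4. Two bonds form in both members: O4-C9 and C3-O5. C9-O5 drops to a single bond, O4-C10 drops to a single bond, and C7-C3 drops to a single bond. C10-C7 rises to a double bond. The methyl group sits directly on C9, an atom whose bonds change. On the left-hand side, C9 is the carbonyl carbon; on the right-hand side, it is the ring carbon between O4 and O5, bonded to both.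

Only the kind of energy changes; level and medium stay B3LYP-D3(BJ)/def2-SVP and the gas phase; which member has the lower, that is the more negative, reaction energy is said only for differences above 1.0 kcal/mol; reactants and products keep the structures optimised at B3LYP-D3(BJ)/def2-SVP, where their harmonic frequencies are computed as well; right-hand side less left-hand side, taken between the separate, relaxed molecules of the two sides: that is either member's reaction energy; free energy is meant at 298.15 K, with each molecule as an ideal gas at 1 atm; both reactions join two molecules into one; the entropy lost with the free motion of two molecules enters only the free energy, with a plus sign. The hydrogen member has a reaction energy of -33.0 kcal/mol in electronic energy, the methyl member one of -31.0 kcal/mol; the two differ by 2.0 kcal/mol, with the hydrogen member the lower. The reaction energies in free energy are -14.5 kcal/mol (the hydrogen member) and -11.9 kcal/mol (the methyl member), so that the hydrogen member lies 2.6 kcal/mol lower. Run the methyl member's reaction forwards and the hydrogen member's backwards, on paper: the energy of that exchange is the methyl member's reaction energy less the hydrogen member's. The step from electronic energy to free energy changes the reaction energy of the hydrogen member by +18.5 kcal/mol and that of the methyl member by +19.1 kcal/mol; that takes the difference from +2.0 kcal/mol to +2.6 kcal/mol: a change of 0.6 kcal/mol. For 824 pairs from 468 reactions of the class, signs aside, the median is 19.7 kcal/mol for a reaction energy's shift and 0.4 kcal/mol for a difference's change, and 0.8 kcal/mol bounds the change in eight pairs out of ten; a lower member is named in electronic energy in 551 pairs; in free energy that member stays lower in 498, gives way in 3, and the call is too close in 50; that count includes this pair. Given a further pair from this class, take the difference as it stands in electronic energy and use that value in free energy: eight pairs out of ten stay within 0.8 kcal/mol; the ranking is kept in 498 of 551 ranked pairs; for a single reaction energy the median shift is 19.7 kcal/mol, two times the difference's 0.4 kcal/mol or more; the 0.8 kcal/mol reflects how the differences scatter, not how accurate the harmonic treatment is. In this pair the difference changes by 0.6 kcal/mol, within the rule's 0.8 kcal/mol; the hydrogen member stays the lower member, in electronic energy and in free energy.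

How often such an estimate holds was counted on some computed cases of the class; for further cases it may hold less often.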